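Notes to self on this acetate step, kept for later.

What the forecaster could see: the structures, the bonds that change, the level, the medium and what was asked. What it could not see: any calculated number.

The step as drawn: `[C:9](c1[nH]c2ccnc(c2c1)-c1ccc(cc1)SCC)([O:5][C:6](C)=[O:2])(C)[CH3:7]>>S(CC)c1ccc(cc1)-c1nccc2[nH]c(cc21)[C:9](=[CH2:7])C.[O:5]=[C:6](C)[OH:2]`

Read left to right, the step is a loss of acetic acid from an acetate.

Reading the drawing: C9 carries a methyl group, the methyl carbon C7 that holds H7, the acetate oxygen O5, and a ring carbon next to the ring nitrogen that bears hydrogen. O2 is the carbonyl oxygen of the acetate, on C6. As drawn, O2-H7 forms, while C9-O5 and C7-H7 break. C9-C7 rises to a double bond, O5-C6 becomes a double bond, and C6-O2 becomes single.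

The forecaster pictured a cyclic transfer of H7 from C7 to O2. It reasoned that the transition state should look like a tertiary cation paired with an acetate. It argued that the lone pair of the ring nitrogen should donate into the cationic centre at C9. The pyridine ring should pull back somewhat, but the net stabilisation should be substantial. The forecaster reasoned that this stabilisation should put the barrier beneath that of a plain tertiary acetate. The forecaster assumed that a cyclic transition state would freeze only a few rotors, so the free energy barrier should stay close to the enthalpy barrier.

For the geometry, the forecaster reasoned that the acetate oxygen should be quite basic in such an ion pair, and that the methyl hydrogens should be acidified by the cationic carbon. H7 should sit near the centre between C7 and O2. C7-H7 should be clearly stretched, and O2-H7 should be slightly longer than C7-H7.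

Now the calculation, energy first.

A neural network potential named OrbMol v2 provided the energies and structures. The potential was fitted to ωB97M-V/def2-TZVPD. Electronic energies were corrected by a small network taught on like steps at the potential's target DFT level.

Numbers mean gas-phase free energy (298 K, 1 atm, low modes after Grimme), counted from the minimum at the start of the path.

For this acetate the climb comes out as a 36.5 kcal/mol barrier. The barrier is that of a single initial conformer.

The blind guess of 31.0 kcal/mol for the barrier lies 5.5 kcal/mol under the calculated value.

Next comes a reaction energy of 3.4 kcal/mol from the first minimum to the last, where the products lie together as one complex.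

Now the geometry around C9. The optimised structures have C9-O5 at 1.47 Å at the reactant end against C9-O5 measuring 2.25 Å in the transition structure.

The bond orders are Wiberg's, by GFN2-xTB.

Around C9 there is a C9-O5 bond order of 0.17 at the saddle, with a C9-C7 bond order of 1.31. The acetate carbon C6 carries an O5-C6 bond order of 1.48 and a C6-O2 bond order of 1.45. H7 has a C7-H7 bond order of 0.58 and an O2-H7 bond order of 0.24.

Now the two lengths at H7. For the carbon side, the optimised structures give a C7-H7 length of 1.09 Å at the start of the path against C7-H7 measuring 1.23 Å in the transition state.

The guess of 1.28 Å for C7-H7 is 0.05 Å longer than the calculated value.

The oxygen side comes last. O2-H7 measuring 0.98 Å at the end of the path stands against O2-H7 measuring 1.47 Å at the saddle.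

The guess of 1.36 Å for O2-H7 is 0.11 Å shorter than the calculated value. The drawing leaves out a hydrogen bond from a hydrogen on nitrogen to O5, present at the transition state and at the end. The thermal terms stem from the potential without the correction.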